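`N#CC[N:1]=[N+:9]=[N-:4].COC(=O)C[C:2]#[C:6]C>>COC(=O)C[c:2]1[n:4][n:9][n:1](CC#N)[c:6]1C`

`Fc1ccc([N:1]=[N+:9]=[N-:4])cc1.COC(=O)C[C:2]#[C:6]C>>COC(=O)C[c:2]1[n:4][n:9][n:1](-c2ccc(F)cc2)[c:6]1C`

The two reactions shown share their class: either one, taken from left to right as drawn, is a 1,3-dipolar cycloaddition of an azide to an alkyne.

One group is all that changes from one structure to the other: the group on N1, cyanomethyl in the cyanomethyl member, 4-fluorophenyl in the 4-fluorophenyl member. Left-hand side of each: an organic azide, its chain running N1, N9, N4, with a positive formal charge on N9 and a negative one on N4, and next to it the same alkyne in both. That alkyne has the triple bond between C2 and C6, a methyl group on C6, and on C2 a methylene carrying the ester group. Right-hand side of each: one molecule, a triazole whose five-membered ring runs N1, N9, N4, C2, C6. New on the right are N1-C6 and N4-C2, two bonds, and they close the ring. Gone on the right are the triple bond between C2 and C6, the two double bonds drawn along the azide chain, and both formal charges. Those three atom pairs stay bonded, each now as a ring bond. The changed group sits directly on N1, an atom whose bonds change, on both sides: on the end of the azide chain at left, on a ring nitrogen at right. In the cyanomethyl member a methylene carbon is bonded to N1, and the cyano group is attached to that carbon. In the 4-fluorophenyl member a benzene ring carbon is bonded to N1, and the fluorine stands para to that carbon.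

Reaction energies are ranked with their signs, the more negative being the lower, and not ranked at 1.0 kcal/mol or less apart; only the medium changes; the reaction energies stay electronic and at B3LYP-D3(BJ)/def2-SVP; either member's reaction energy is a difference between the separate, relaxed molecules of the two sides: right-hand side less left-hand side; the four numbers rest on the structures optimised in the gas phase.

In the gas phase the cyanomethyl member shows a reaction energy of -76.7 kcal/mol, the 4-fluorophenyl member one of -72.3 kcal/mol: the cyanomethyl member is lower in reaction energy by 4.4 kcal/mol.

The cyanomethyl member has a reaction energy of -76.5 kcal/mol in a conductor-like polarizable continuum model of toluene, the 4-fluorophenyl member one of -72.5 kcal/mol; the cyanomethyl member's reaction energy is the lower of the two, by 4.0 kcal/mol.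

On paper, the 4-fluorophenyl member's reaction forwards and the cyanomethyl member's backwards add up to an exchange, whose energy is the 4-fluorophenyl member's reaction energy less the cyanomethyl member's.

On going from the gas phase to the conductor-like model of toluene the reaction energy of the cyanomethyl member shifts by +0.2 kcal/mol, the one of the 4-fluorophenyl member by -0.2 kcal/mol; the difference reads +4.4 kcal/mol in the gas phase and +4.0 kcal/mol in the conductor-like model of toluene and so changes by 0.4 kcal/mol.

In this class, where 697 pairs of 504 reactions are counted, this change of medium shifts a reaction energy by 0.6 kcal/mol and the difference within a pair by 0.2 kcal/mol, median sizes; in eight pairs out of ten the difference changes by at most 0.6 kcal/mol; a lower member is named in the gas phase in 438 pairs; in the conductor-like model of toluene that member stays lower in 394, gives way in none, and the call is too close in 44; this pair is one of the pairs counted for the class.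

If a pair is a new one of this class, the difference in the gas phase is kept as the estimate in the conductor-like model of toluene, with 0.6 kcal/mol either way covering eight cases out of ten; in 394 of the 438 ranked pairs the lower member stays the same; a difference changes by 0.2 kcal/mol in the median, a reaction energy on its own shifts by 0.6 kcal/mol: at least twice as much; whether the continuum model is right in itself, these counts do not say.

In this pair the difference changes by 0.4 kcal/mol, within the rule's 0.6 kcal/mol; in the gas phase as in the conductor-like model of toluene, the lower reaction energy belongs to the cyanomethyl member.

How often such an estimate holds was counted on some computed cases of the class; for further cases it may hold less often.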